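What has to happen to the bonds in `C/[C:1](C1OCCO1)=[S+:2]\[O-:8].COC(=O)[CH:5]=[CH2:4]>>COC(=O)[C@H:5]1[O:8][S:2][C@:1](C)(C2OCCO2)[CH2:4]1`, and how high is the barrier of this step?

Two new bonds have to be made, C1-C4 and O8-C5, and two drawn double bonds, C1-S2 and C4-C5, have to drop to single bonds. The step drawn here, read from left to right, is a 1,3-dipolar cycloaddition of a sulfine (a thiocarbonyl oxide) to an alkene.

Take the sulfine first, `C/[C:1](=[S+:2]\[O-:8])C1OCCO1`. Its C1 is double-bonded to S2, S2 carries the formal positive charge, and O8, bonded to S2 alone, carries the formal negative charge. Besides S2, C1 bears a methyl group and a dioxolane ring of five atoms, attached through the ring carbon that stands between the two ring oxygens.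

The alkene is methyl acrylate, `[CH2:4]=[CH:5]C(=O)OC`. Its C4 is the unsubstituted methylene end, and C5 bears one hydrogen and the methyl ester group.

The new C1-C4 bond joins the sulfine carbon to the methylene end of the alkene, and the new O8-C5 bond joins the sulfine oxygen to the carbon that bears the ester group. S2-O8 is drawn as a single bond on both sides of the arrow. At the saddle point the reacting atoms form a ring of five atoms, and the transition state is exo, with the ester carbonyl group s-cis to the reacting C4-C5 double bond.

The product, `COC(=O)[C@@H:5]1[CH2:4][C@@:1](C)(C2OCCO2)[S:2][O:8]1`, holds a new saturated ring of five atoms: C1, C4, C5, O8 and S2. C1 now bears the methyl group and the dioxolane ring alongside S2 and C4, C5 bears the ester group and its hydrogen alongside O8 and C4, and S2 and O8 are neutral as drawn.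

Barriers from the separated molecules, in electronic energy, in the gas phase, on geometries optimised at B3LYP-D3(BJ)/def2-SVP. 18.2 kcal/mol at B3LYP/def2-SVP, 8.5 kcal/mol at B3LYP-D3(BJ)/def2-SVP: this step's barrier moves by -9.7 kcal/mol between the two. That move has a median of -10.3 kcal/mol in its class (423 steps computed alike) and runs from -12.4 kcal/mol to -8.1 kcal/mol in eight of ten: this step lies inside that span. The barrier at B3LYP/def2-SVP with the class's median added came within 2.2 kcal/mol of the barrier at B3LYP-D3(BJ)/def2-SVP in eight of ten or more of these steps: allow for as much on a next step of the class. For this step the sum is 7.9 kcal/mol and the barrier at B3LYP-D3(BJ)/def2-SVP 8.5 kcal/mol: 0.6 kcal/mol apart, within the allowance. The def2-SVP basis is too small for the bonds of oxidised sulfur. On the same geometries the more reliable ωB97M-V/def2-TZVP gives this step a barrier of 20.6 kcal/mol.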